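Question: for the step `O=C([C@@H]1C[C@@H:6]2[CH:8]=[CH:3][C@H:1]1[C:4](=O)[O:2]2)C(F)(F)F>>O=[C:4]=[O:2].O=C([C@@H]1C[CH:6]=[CH:8][CH:3]=[CH:1]1)C(F)(F)F`, how high is the barrier, and what does that number depend on?

In the reactant a six-membered carbon ring is spanned by a lactone bridge. C1 carries the carbonyl carbon C4, and C6 carries the ring oxygen O2. C3 and C8 stand between C1 and C6 and are joined by a double bond. The trifluoroacetyl group sits on the ring carbon next to C1, and a methylene carbon links that ring carbon to C6. As drawn, from left to right, this step is a retro-Diels-Alder loss of carbon dioxide from the bicyclic adduct of a 2-pyrone and an alkene. C1-C4 and C6-O2 break. C1-C3 and C8-C6 rise to a double bond, C3-C8 drops to a single bond, and O2-C4 rises to a double bond.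

The forecaster judged the barrier from the heating that such extrusions of carbon dioxide need. The bicyclic frame would release energy as the bridge departs, which should lower the barrier. The forecaster reasoned that two new pi bonds would pay for the two lost single bonds. It thought that the conjugation of the diene and the released frame should add to this payment. The step should therefore run downhill in electronic energy.

To put a figure on the climb, energies are given in electronic energy at ωB97M-V/def2-TZVP//B3LYP-D3(BJ)/def2-SVP in the gas phase and a barrier is counted from the reactant at its lowest located minimum, unless something else is named. The calculation places the saddle point at a barrier of 38.4 kcal/mol at ωB97M-V/def2-TZVP//B3LYP-D3(BJ)/def2-SVP in the gas phase, in electronic energy, above the reactant at its lowest located minimum. The blind forecast of 30.0 kcal/mol for the barrier in electronic energy above the reactant at its lowest located minimum at ωB97M-V/def2-TZVP//B3LYP-D3(BJ)/def2-SVP in the gas phase lies 8.4 kcal/mol under the calculated value.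

The first correction leads to a barrier of 35.8 kcal/mol at ωB97M-V/def2-TZVP//B3LYP-D3(BJ)/def2-SVP in the gas phase, in electronic energy with zero-point energy, above the reactant at its lowest located minimum. The next kind of energy yields a barrier of 36.2 kcal/mol at ωB97M-V/def2-TZVP//B3LYP-D3(BJ)/def2-SVP in the gas phase, in enthalpy, above the reactant at its lowest located minimum. Passing on to free energy, the calculation has a barrier of 35.1 kcal/mol at ωB97M-V/def2-TZVP//B3LYP-D3(BJ)/def2-SVP in the gas phase, in free energy (harmonic, 1 atm), above the reactant at its lowest located minimum. The treatment of the low modes gives a barrier of 35.4 kcal/mol at ωB97M-V/def2-TZVP//B3LYP-D3(BJ)/def2-SVP in the gas phase, in free energy (low modes after Grimme, 1 atm), above the reactant at its lowest located minimum.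

The standard state of a free energy names the reference pressure or concentration to which each species is referred, and for dissolved species that is a fixed molar concentration. That standard state gives a barrier of 35.1 kcal/mol at ωB97M-V/def2-TZVP//B3LYP-D3(BJ)/def2-SVP in the gas phase, in free energy (harmonic, 1 M), above the reactant at its lowest located minimum. With the low modes treated as well, the count ends at a barrier of 35.4 kcal/mol at ωB97M-V/def2-TZVP//B3LYP-D3(BJ)/def2-SVP in the gas phase, in free energy (low modes after Grimme, 1 M), above the reactant at its lowest located minimum.

Last comes the starting point of the count. One molecule reacts here, and the path starts at a minimum of its own. From there the calculation has a barrier of 38.4 kcal/mol at ωB97M-V/def2-TZVP//B3LYP-D3(BJ)/def2-SVP in the gas phase, in electronic energy, above the minimum at the reactant end of the path.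

The step leads to carbon dioxide and the cyclohexadiene `O=C([C@H]1C=CC=CC1)C(F)(F)F`. The path closes with a reaction energy of -5.3 kcal/mol at ωB97M-V/def2-TZVP//B3LYP-D3(BJ)/def2-SVP in the gas phase, in electronic energy, between the minima at the two ends of the path. A second level yields a reaction energy of -7.9 kcal/mol at B3LYP-D3(BJ)/def2-SVP in the gas phase, in electronic energy, between the minima at the two ends of the path. The separate molecules come to a reaction energy of -2.1 kcal/mol at ωB97M-V/def2-TZVP//B3LYP-D3(BJ)/def2-SVP in the gas phase, in electronic energy, between the separate, relaxed molecules of the two sides. The blind forecast of -14.0 kcal/mol for the reaction energy in electronic energy between the separate, relaxed molecules of the two sides at ωB97M-V/def2-TZVP//B3LYP-D3(BJ)/def2-SVP in the gas phase lies 11.9 kcal/mol under the calculated value.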